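`C[Si](C)(C)[C:1]1=[CH:9][CH2:7]O[CH2:5]1>>C[Si](C)(C)[c:1]1[cH:9][cH:7]o[cH:5]1.[H][H]`

`CC(C)(C)[C:1]1=[CH:9][CH2:7]O[CH2:5]1>>CC(C)(C)[c:1]1[cH:9][cH:7]o[cH:5]1.[H][H]`

The pair shown is made of two reactions of a single class: from left to right as drawn, a loss of dihydrogen from a five-membered ring (a 1,4-elimination across the ring) each time.

One change between the two structures: the trimethylsilyl member has a trimethylsilyl group on C1, and the tert-butyl member has a tert-butyl group there. Left-hand side of each member: one molecule, a five-membered ring with one oxygen and a double bond between C9 and C1. The oxygen is bonded to C7 and C5, and each of these ring carbons has two hydrogens. Right-hand side of each member: two molecules, a furan ring with the group on C1, and dihydrogen. New on the right is the H7-H5 bond; H7-C7 and C5-H5 are gone. In the ring, C7-C9 rises to a double bond, C1-C5 rises to a double bond, and C9-C1 drops to a single bond. The group sits on C1 on both sides. C1 is an atom of C1-C5 and C9-C1, and it stands next to C5, the carbon of the broken C5-H5 bond. C7 is further off, with C9 between it and C1.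

Structures are not part of the comparison: reactants and products are those optimised at B3LYP-D3(BJ)/def2-SVP for both levels; gas phase and electronic energy are common to the four reaction energies; two reaction energies within 1.0 kcal/mol of each other are too close to call; otherwise the more negative one is named as the lower; right-hand side less left-hand side, taken between the separate, relaxed molecules of the two sides: that is either member's reaction energy.

The trimethylsilyl member's reaction energy at B3LYP-D3(BJ)/def2-SVP amounts to 11.8 kcal/mol, the tert-butyl member's to 13.1 kcal/mol; the two differ by 1.3 kcal/mol, with the trimethylsilyl member the lower.

At ωB97M-V/def2-TZVP, 13.1 kcal/mol is computed as the reaction energy of the trimethylsilyl member, 14.4 kcal/mol as that of the tert-butyl member: a difference of 1.3 kcal/mol, and the trimethylsilyl member lies lower.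

The difference, the tert-butyl member's reaction energy less the trimethylsilyl member's, is what a formal exchange would cost or give: the tert-butyl member's reaction forwards together with the trimethylsilyl member's backwards.

Putting ωB97M-V/def2-TZVP in place of B3LYP-D3(BJ)/def2-SVP shifts the trimethylsilyl member's reaction energy by +1.3 kcal/mol and the tert-butyl member's by +1.3 kcal/mol; the difference is +1.3 kcal/mol both times: unchanged to the tenth.

Within the class (213 counted pairs from 178 reactions), the median sizes are 1.5 kcal/mol for the shift of a reaction energy and 0.1 kcal/mol for the change of a difference; in eight pairs out of ten the change stays at 0.3 kcal/mol or less; a lower member can be named at B3LYP-D3(BJ)/def2-SVP in 88 pairs: at ωB97M-V/def2-TZVP the same member is lower in 83, the other in none, and the call is too close in 5; this pair was itself counted.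

On a further pair from this class, carry the difference at B3LYP-D3(BJ)/def2-SVP over unchanged; eight times out of ten the difference at ωB97M-V/def2-TZVP lies within 0.3 kcal/mol of that; in 83 of the 88 ranked pairs the lower member stays the same; one reaction energy alone shifts by 1.5 kcal/mol in the median, at least double the 0.1 kcal/mol of a difference; the counts compare one setting with the other and give no verdict on either level.

In this pair the difference is the same to the tenth at both settings, within the rule's 0.3 kcal/mol; the trimethylsilyl member stays the lower member, at B3LYP-D3(BJ)/def2-SVP and at ωB97M-V/def2-TZVP.

How often such an estimate holds was counted on some computed cases of the class; for further cases it may hold less often.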